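Look at what hangs on the reacting atoms in `FC(F)(F)[C:3]#[N+:4][O-:5].O=C1CCC[CH:8]=[C:6]1Cl>>O=C1CCC[C@H:8]2[O:5][N:4]=[C:3](C(F)(F)F)[C@@:6]12Cl`. C3 carries a trifluoromethyl group and is linked to N4: it is the carbon end of a nitrile oxide, with a formal plus on N4 and a formal minus on O5. The other molecule is a six-membered ring ketone. In it C6 carries a chlorine and stands right next to the carbonyl carbon, while C8, the other end of the ring double bond, carries one hydrogen and a ring methylene. So each molecule brings two different ends, and the drawing of the product tells how they pair up.

In the product O5 stands on C8 and C3 stands on C6. That leaves C6 with four neighbours and no hydrogen: the chlorine, the carbonyl carbon, C8 and C3. C8 keeps its hydrogen and its methylene and now holds O5 as well. The formal plus and minus are gone: N4 is a neutral ring nitrogen, double-bonded to C3, and O5 is a ring oxygen between N4 and C8. A new ring runs through C3, N4, O5, C8 and C6, and it shares the C6-C8 edge with the old six-membered ring.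

No atom leaves, and the product holds every atom of both molecules. The ketone, the chlorine and the trifluoromethyl group all come through untouched, with the chlorine and the trifluoromethyl group now on neighbouring carbons of the new ring. Both new bonds belong to the same step, and at the saddle point the reacting atoms form a ring of five atoms.

No structure was relaxed in a solvent: each number there rests on single points at the gas-phase geometries and is set against the gas phase; energies are electronic, at B3LYP-D3(BJ)/def2-SVP, the barrier counted from the complex of the two partners; 0.5 kcal/mol or less counts as about the same. For this step the calculation finds a barrier of 15.6 kcal/mol in the gas phase. In the conductor-like model acetonitrile raises the barrier by 0.4 kcal/mol and toluene raises it by 0.2 kcal/mol: both count as about the same as in the gas phase. In SMD acetonitrile raises the barrier by 0.6 kcal/mol and toluene raises it by 0.7 kcal/mol. The conductor-like model and SMD lie within 0.5 kcal/mol of each other in the barrier, for each solvent. By charge is meant the IAO charge. The labelled atoms are C3, N4 and O5 of the nitrile oxide and C6 and C8 of the ring double bond; at them C3-C6 and O5-C8 form as new bonds, C6-C8 drops to a single bond, and C3-N4 is drawn triple in the nitrile oxide and double in the product. Signs aside, the labelled atoms bear 0.24 e less charge at the transition state than at the reactant end of the path. In every 100 steps computed alike whose labelled atoms bear over 0.10 e less charge, signs aside, at the transition state, acetonitrile in the conductor-like model lowers the barrier in 31, raises it in 32 and leaves it about the same in 37: this step belongs to the 37 with about the same barrier; in SMD acetonitrile raises this step's barrier.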